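`C/[N+:5]([CH2-:2])=[CH:7]\[C:6](C)=O.C[C:1]#[CH:9]`

Two bonds have to be made, C7-C1 and C2-C9, and none has to be broken, in the reaction `C/[N+:5]([CH2-:2])=[CH:7]\[C:6](C)=O.C[C:1]#[CH:9]>>C[N:5]1[CH2:2][CH:9]=[C:1](C)[C@H:7]1[C:6](C)=O`. The step drawn here, read from left to right, is a 1,3-dipolar cycloaddition of an azomethine ylide to an alkyne. The ylide has a chain of three atoms: C2, N5 and C7. C2 is a methylene end with a formal negative charge. N5 has a formal positive charge, carries a methyl group and is doubly bonded to C7. C7 bears one hydrogen and an acetyl group, whose carbonyl carbon is C6. The alkyne is propyne: C9 is its terminal carbon, with one hydrogen, and C1 is its internal carbon, with a methyl group. The new bond C7-C1 joins the acetyl-bearing end of the ylide to the methyl-bearing alkyne carbon. The new bond C2-C9 joins the methylene end to the terminal alkyne carbon. C1-C9 drops from a triple to a double bond, and N5-C7 from a double to a single bond. The product has a new five-membered ring of N5, C2, C9, C1 and C7 and carries no formal charges, and C7 is now a stereocentre.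

The two barriers told here count from the separated molecules; in this class two molecules meet at the saddle point; all at B3LYP-D3(BJ)/def2-SVP in the gas phase, the geometries and harmonic frequencies too. The zero-point energy is the vibrational energy left at absolute zero; the saddle point's share less the starting point's is added to the electronic barrier. This step's barrier goes from 2.9 kcal/mol in electronic energy to 4.2 kcal/mol with zero-point energy: by +1.3 kcal/mol. The class is counted over 56 steps: their median correction is +1.2 kcal/mol, and four in five of them fall between +0.9 kcal/mol and +1.5 kcal/mol; the step told here lies inside that range. For a further step of the class: its electronic barrier plus 1.2 kcal/mol, margin 0.3 kcal/mol: enough in at least four of five counted steps. Here: 2.9 kcal/mol plus 1.2 kcal/mol makes 4.1 kcal/mol, against 4.2 kcal/mol computed: 0.1 kcal/mol apart, inside the margin.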